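The reaction as drawn is `[H]/N=[C:1](/C)[N:4](C)/[N:6]=[CH:3]/C>>[H]/N=[C:1](/C)[CH:3](C)/[N:6]=[N:4]/C`. On the left, C1 carries a methyl group and a nitrogen that bears a hydrogen and is double-bonded to C1. C1 is also joined to N4, which has a methyl group of its own. N4 is joined to N6, and N6 is double-bonded to C3, which holds a hydrogen and a methyl group. On the right, C1 is joined to C3, and N6 and N4 are double-bonded. So C1-C3 forms, N4-C1 breaks, N4-N6 rises to a double bond and C3-N6 drops to a single bond.

From these structures one would expect trouble with the shift itself. The forecaster reasoned that moving C1 across N4-N6-C3 would be electronically unfavourable. It expected a four-membered arrangement of the reacting atoms at the transition state. The forecaster argued that the lone pair of the nitrogen on C1 should push into C1 as N4-C1 stretched. Negative charge should spread over N4 and C3, and the transition state should be polar. The forecaster judged that this polar character should lower the barrier without making the step easy. It reasoned that N4-C1 would give way before C1-C3 closed, because the charge at C1 would be well stabilised. The forecaster concluded that the path would run in two stages, and that the transition state would lie centrally between the two ends.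

The level is B3LYP-D3(BJ)/def2-SVP in the gas phase and the energies are given in electronic energy, unless something else is named; a barrier is counted from the minimum at the reactant end of the path. The bond orders are of Wiberg's kind, in the IAO basis. Watch C1-C3 and N4-C1 on the way up: 50% into the stretch of the path in which the bonds change, the electronic energy at B3LYP-D3(BJ)/def2-SVP in the gas phase stands at 55.5 kcal/mol above the minimum at the reactant end of the path; C1-C3 is 2.01 Å long (bond order 0.31), N4-C1 is 1.51 Å long (0.89).

Where does the transition state lie? The transition state lies at 60% of the stretch of the path in which the bonds change. The blind forecast that the transition state would be central holds: judged by how far the bond changes have come, the transition state is central. The calculation gives a 61.0 kcal/mol barrier in electronic energy above the minimum at the reactant end of the path at B3LYP-D3(BJ)/def2-SVP in the gas phase, and beside it stands a 59.2 kcal/mol barrier in electronic energy above the minimum at the reactant end of the path at ωB97M-V/def2-TZVP//B3LYP-D3(BJ)/def2-SVP in the gas phase. For the height of the climb, the blind forecast of 40.0 kcal/mol for the barrier in electronic energy above the minimum at the reactant end of the path at B3LYP-D3(BJ)/def2-SVP in the gas phase was 21.0 kcal/mol too low.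

Do the two bonds change in step, or one after the other? At the transition state, N4-C1 is less advanced than C1-C3. C1-C3 is half changed at 56% of the stretch of the path in which the bonds change, and N4-C1 is half changed at 68% of that stretch. The blind forecast that N4-C1 would change before C1-C3 along the path has the numbers leaning against it: they put C1-C3 ahead, though not by enough on every measure for a firm call. As for the shape of the path, the forecast that the path would run in two stages does not hold: the path has a single stage.

Back to N4-C1 and C1-C3 on the far side of the saddle point: 99% into the stretch of the path in which the bonds change, the electronic energy at B3LYP-D3(BJ)/def2-SVP in the gas phase stands at 32.5 kcal/mol above the minimum at the reactant end of the path; C1-C3 is 1.57 Å long (bond order 0.94), N4-C1 is 2.14 Å long (0.09). The point at 99% of that stretch is not the path's end: its energy stands 25.1 kcal/mol above the minimum at the product end of the path. The step carries a 7.4 kcal/mol reaction energy in electronic energy between the minima at the two ends of the path at B3LYP-D3(BJ)/def2-SVP in the gas phase.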